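`CO[C:10]1=[CH:7][C@H:1]2[O:3][C:5](=O)[C@@H:9]1[C:8](OC)=[C:2]2C>>CO[c:10]1[cH:7][cH:1][c:2](C)[c:8](OC)[cH:9]1.O=[C:5]=[O:3]`

`CO[C:10]1=[CH:7][C@@H:1]2[O:3][C:5](=O)[C@H:9]1[C:8](C(F)(F)F)=[C:2]2C>>CO[c:10]1[cH:7][cH:1][c:2](C)[c:8](C(F)(F)F)[cH:9]1.O=[C:5]=[O:3]`

The two reactions drawn here belong to one class: read from left to right, each is a retro-Diels-Alder loss of carbon dioxide from the bicyclic adduct of a 2-pyrone and an alkyne.

The single change between the two structures stands on C8: the methoxy member carries a methoxy group there, the trifluoromethyl member a trifluoromethyl group. The rest of the drawing is common to both. Each molecule has two bridgehead carbon atoms, C1 and C9, each with one hydrogen, and three bridges of two atoms run between them. One bridge is C7 and C10, joined by a double bond, with a hydrogen on C7 and a methoxy group on C10. Another is C2 and C8, also joined by a double bond, with a methyl group on C2 and the varied group on C8. The remaining bridge is O3 and C5, an ester link in which C5 also bears a carbonyl oxygen; O3 is bonded to C1, and C5 to C9. Two bonds break in both reactions, C9-C5 and C1-O3, and no new bond forms as drawn. The varied group stands on neither end of these two bonds: C8 is bonded directly to C9, one end of C9-C5, and is separated from C1 by C2. Each reaction gives two products: a benzene ring built from C1, C2, C8, C9, C10 and C7, with the methoxy group on C10, the methyl group on C2 and the varied group on C8, and one molecule of carbon dioxide made up of C5, O3 and the carbonyl oxygen.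

Two barriers that lie 1.0 kcal/mol or less apart count as too close to call; the two barriers have the same kind of zero: the reactant at its lowest located minimum; both kinds of energy rest on the geometries computed at B3LYP-D3(BJ)/def2-SVP, and the harmonic frequencies are computed there too; the level B3LYP-D3(BJ)/def2-SVP and the gas phase apply to every barrier here; the free energies are for 298.15 K, each molecule taken as an ideal gas at 1 atm.

In electronic energy the barrier is 9.8 kcal/mol for the methoxy member and 16.1 kcal/mol for the trifluoromethyl member: the two lie 6.3 kcal/mol apart, and the methoxy member has the lower barrier.

The methoxy member comes to a barrier of 8.3 kcal/mol in free energy, the trifluoromethyl member to one of 13.8 kcal/mol: the methoxy member has the lower barrier, by 5.5 kcal/mol.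

The change from electronic energy to free energy moves the methoxy member's barrier by -1.5 kcal/mol and the trifluoromethyl member's by -2.3 kcal/mol; taken as the trifluoromethyl member's barrier less the methoxy member's, the gap is +6.3 kcal/mol in electronic energy and +5.5 kcal/mol in free energy, a move of 0.8 kcal/mol.

Across 329 counted pairs of 247 reactions in this class, a gap moves by 0.2 kcal/mol in the median where a barrier moves by 1.9 kcal/mol (sizes alone), and by 0.4 kcal/mol or less in eight pairs of ten; taken over the 129 pairs whose gap is called in electronic energy: the same order in free energy in 103, the other order in none, too close to call in 26; this pair is one of those counted.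

Should a further pair of this class come up, the gap in free energy is usually found within 0.4 kcal/mol of the gap in electronic energy; the barriers themselves move at least twice as far: 1.9 kcal/mol in the median against 0.2 kcal/mol; how true the harmonic treatment is lies outside these numbers.

This pair's own move of the gap, 0.8 kcal/mol, lies beyond the 0.4 kcal/mol that covers eight cases of ten; and the order stands: the lower barrier is the methoxy member's in electronic energy and in free energy.

How often such an estimate holds was counted on some computed cases of the class; for further cases it may hold less often.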